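`[H]/N=C/[C:6](N)([C-:1]=[NH2+:7])[C:3](C)=O`

Two bonds carry this step. C1-C3 forms and C3-C6 breaks. I start from `[H]/N=C/[C:6](N)([C-:1]=[NH2+:7])[C:3](C)=O` and I want to end at `[H]/N=C/[C:6](N)=[C:1](\[C:3](C)=O)[NH2:7]`.

Let me read the reactant. C6 is a carbon with four partners: the imine carbon, an amino group, C1 and C3. C3 is the carbonyl carbon of an acetyl group. C1 carries a formal negative charge and is drawn with a double bond to N7, which carries the formal positive charge. C1 and C3 are both attached to C6, and they have no bond to each other.

Now the product. The acetyl group hangs on C1. N7 is a plain amino nitrogen, and both formal charges are gone. C1-N7 drops to a single bond. C1-C6 rises to a double bond. So the acetyl group moves from one carbon to its neighbour. That is a shift across one bond. The three reacting atoms, C1, C3 and C6, make a ring of three at the crossing.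

What do I want to know? Where on the path does the transition state lie? How high is it? Where does the acetyl carbon stand between its two partners at the top? What is the energy once the new bond has its length?

I need conventions. For energies: what follows is electronic energy at B3LYP-D3(BJ)/def2-SVP in the gas phase wherever nothing else is named, with each barrier counted from the minimum at the reactant end of the path. For bonding: by bond order is meant the Wiberg bond order in the IAO basis.

I begin with the overall form of the profile. The calculation finds that the path has a single stage. I have one top to look for.

Where is it? According to the calculation, the transition state comes at 25% of the stretch of the path in which the bonds change. I go to that point and look at C3 and its two contacts. The calculation finds that at 25% of the stretch of the path in which the bonds change the electronic energy at B3LYP-D3(BJ)/def2-SVP in the gas phase is 15.6 kcal/mol above the minimum at the reactant end of the path, with C1-C3 at 1.98 Å (bond order 0.37), C3-C6 at 1.87 Å (0.49).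

How far along is that in terms of bonding? The calculation says that judged by how far the bond changes have come, the transition state is central.

Each of the two bonds has its own midpoint on the path. I take the breaking bond, and in the calculation C3-C6 reaches half of its change at 26% of the stretch of the path in which the bonds change. I take the forming bond, and in the calculation C1-C3 reaches half of its change at 32% of that stretch.

Now the height. For the path itself the calculation gives a barrier of 15.6 kcal/mol in electronic energy above the minimum at the reactant end of the path at B3LYP-D3(BJ)/def2-SVP in the gas phase. On the same geometries it also gives a barrier of 19.1 kcal/mol in electronic energy above the minimum at the reactant end of the path at ωB97M-V/def2-TZVP//B3LYP-D3(BJ)/def2-SVP in the gas phase.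

I move on toward the product end. What I look at next is the same pair of distances from C3, and the energy beside them. The calculation finds that at 75% of the stretch of the path in which the bonds change the electronic energy at B3LYP-D3(BJ)/def2-SVP in the gas phase is -17.6 kcal/mol above the minimum at the reactant end of the path, with C1-C3 at 1.51 Å (bond order 1.00), C3-C6 at 2.27 Å (0.08).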